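The 4-methoxyphenyl member is drawn as `COc1ccc([N+:10](=[CH2:2])[CH-:6]/[CH:1]=[CH:9]\[CH3:5])cc1>>COc1ccc([N:10]([CH3:2])/[CH:6]=[CH:1]\[CH:9]=[CH2:5])cc1`, and the 3-pyridyl member as `c1cncc([N+:10](=[CH2:2])[CH-:6]/[CH:1]=[CH:9]\[CH3:5])c1>>c1cncc([N:10]([CH3:2])/[CH:6]=[CH:1]\[CH:9]=[CH2:5])c1`. One class holds both reactions shown: taken from left to right as drawn, either one is a [1,6] shift of hydrogen from a methyl group, cis to the dipole on the far carbon of the vinyl group, to the methylene end of a vinyl azomethine ylide, giving an N-methyl-1-aminodiene.

Both members share one labelled chain of atoms, running C2, N10, C6, C1, C9, C5, and the changes along it are identical in the two. On the left-hand side, N10 carries a formal positive charge and a double bond to the methylene carbon C2, C6 carries a formal negative charge, and H5 stands on the methyl carbon C5. On the right-hand side stands a neutral amine: N10 bears the new methyl group at C2 and the diene chain through C6. The H5-C2 bond forms and the H5-C5 bond breaks. C5-C9 and C1-C6 each rise to a double bond, while C9-C1 and N10-C2 each drop to a single bond. The one group changed is the aromatic ring on N10: a 4-methoxyphenyl group in the 4-methoxyphenyl member, a 3-pyridyl group in the 3-pyridyl member. On both sides this ring sits directly on N10, an atom whose bond to C2 changes, and C5 lies at the far end of the chain from it. The atoms that tell the two groups apart stand further off, within the ring: the methoxy group on the ring carbon opposite the one bonded to N10, and the pyridine nitrogen one ring carbon away from that bonded carbon.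

One definition serves both members: right-hand side less left-hand side, taken between the reactant and the product, each at its lowest located minimum; the same structures, those optimised at B3LYP-D3(BJ)/def2-SVP, are used at both levels; lower means further towards the negative; at 1.0 kcal/mol or less apart, two reaction energies are too close to call; gas phase and electronic energy are common to the four reaction energies. The 4-methoxyphenyl member's reaction energy at B3LYP/def2-SVP amounts to -21.6 kcal/mol, the 3-pyridyl member's to -25.5 kcal/mol: the 3-pyridyl member is lower in reaction energy by 3.9 kcal/mol. Taken at B3LYP-D3(BJ)/def2-SVP, the reaction energy is -23.2 kcal/mol in the 4-methoxyphenyl member's case and -26.1 kcal/mol in the 3-pyridyl member's: a difference of 2.9 kcal/mol, and the 3-pyridyl member lies lower. The difference, the 3-pyridyl member's reaction energy less the 4-methoxyphenyl member's, is itself a reaction energy: that of a formal exchange, the 3-pyridyl member's reaction run forwards and the 4-methoxyphenyl member's run backwards. From B3LYP/def2-SVP to B3LYP-D3(BJ)/def2-SVP, -1.6 kcal/mol is the shift of the 4-methoxyphenyl member's reaction energy and -0.6 kcal/mol that of the 3-pyridyl member's: the difference goes from -3.9 kcal/mol to -2.9 kcal/mol, a change of 1.0 kcal/mol. For this class the count runs over 58 pairs, which draw on 63 reactions: 0.4 kcal/mol is the median size of a difference's change, 1.0 kcal/mol that of a reaction energy's shift; in eight pairs out of ten the change is 1.0 kcal/mol or less; for the 50 pairs that can be ranked at B3LYP/def2-SVP, the ranking at B3LYP-D3(BJ)/def2-SVP is the same in 49, reversed in none and too close to call in 1; this pair was itself counted for the class. If a pair is a new one of this class, the difference at B3LYP/def2-SVP is kept as the estimate at B3LYP-D3(BJ)/def2-SVP, with 1.0 kcal/mol either way covering eight cases out of ten; the ranking is kept in 49 of 50 ranked pairs; a difference changes by 0.4 kcal/mol in the median, a reaction energy on its own shifts by 1.0 kcal/mol: at least twice as much; the counts compare one setting with the other and give no verdict on either level. In this pair the difference changes by 1.0 kcal/mol, within the rule's 1.0 kcal/mol; at B3LYP/def2-SVP as at B3LYP-D3(BJ)/def2-SVP, the lower reaction energy belongs to the 3-pyridyl member.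

How often such an estimate holds was counted on some computed cases of the class; for further cases it may hold less often.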